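Student: In `C[C:4](=[CH:5]N)[CH3:2].C[C:9](C)=[NH:8]>>C[C:9](C)([NH2:8])[CH:5](N)[C:4](C)=[CH2:2]`, which bonds change, and what does the saddle point look like?

Tutor: Read the drawings before anything else. In `C[C:4](=[CH:5]N)[CH3:2]` the carbon C5 carries the amino group and is doubly bonded to C4. C4 bears two methyl groups, and one of them is C2 with the hydrogen H2. In `C[C:9](C)=[NH:8]` the carbon C9 carries two methyl groups and is doubly bonded to N8. Now compare with the product `C[C:9](C)([NH2:8])[CH:5](N)[C:4](C)=[CH2:2]`. C9-C5 forms and N8-H2 forms, while C2-H2 breaks. C4-C5 drops to a single bond, C2-C4 rises to a double bond, and C9-N8 drops to a single bond. The six reacting atoms make up a ring at the transition state.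

What would one say from the structures alone? A forecaster reasoned that the carbon next to the amino group is not the one through which such a reactant usually attacks. It thought that the amino group would therefore lend no support to the new carbon-carbon bond. The forecaster judged the imine to be a weak partner, with nothing to activate it and two methyl groups on its carbon. From these points it expected a barrier somewhat above what it thought usual for related hydrogen-shifting additions. The forecaster also reasoned that the nitrogen of the imine is fairly basic and should take up the hydrogen readily. It therefore expected C2-H2 to be further along than C9-C5 at the saddle point, with the former clearly stretched and the latter still long.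

The saddle point and the energies are the RGD1 data set's: electronic energies at B3LYP-D3/TZVP in the gas phase, each side as the set optimised it, each molecule on its own. The set assigned the saddle point to this reaction with a trained classifier and reports no path followed from it at a DFT level. Bond orders (Wiberg, IAO basis) and IAO charges are ours, at B3LYP-D3(BJ)/def2-SVP on the set's geometries.

The optimised saddle point has lengths of 2.45 Å for C9-C5 and 1.19 Å for N8-H2 and 1.54 Å for C2-H2 at the transition state. For the carbon-carbon contact, the forecast of 2.05 Å for C9-C5 was 0.40 Å too short. The forecast of 1.40 Å for C2-H2 was 0.14 Å too short, which counts as a hit. How far has each bond come? In bond orders, N8-H2 stands at 64% of its change in bond order, and C2-H2 and N8-H2 are about equally far along at the transition state. Comparing the breaking bond with the new carbon-carbon bond, the blind forecast that C2-H2 would be further along than C9-C5 at the transition state holds: at the transition state, C9-C5 is less advanced than C2-H2; by the shares of their change, 67% for C2-H2 and 28% for C9-C5. Over the whole ring, the three forming and breaking bonds have made 53% of their change in bond order on average, and the transition state is central.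

Now the energies. The calculation gives a barrier above the separate reactants that comes to 31.3 kcal/mol. On that height, the blind forecast of 36.0 kcal/mol for the barrier was 4.7 kcal/mol too high. Between the two sides there is a reaction energy that comes to -7.0 kcal/mol. The way back faces a 38.3 kcal/mol reverse barrier above the product.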